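`C[C:8](C)([C:5](=O)O)[C:4](C)(C)[NH2:2]`

Which bonds have to be made and broken, among C5, N2, C4 and C8, in `C[C:8](C)([C:5](=O)O)[C:4](C)(C)[NH2:2]>>C[C:8](C)=[C:4](C)C.O=[C:5](O)[NH2:2]`? The class of this step gathers steps that start from one molecule, drawn from two public data sets and recomputed alike, in each of which, as here, a carbon-nitrogen bond forms, a carbon-carbon bond breaks, a carbon-nitrogen bond breaks and a carbon-carbon single bond becomes a double bond. In the steps of one class the same bonds change and the same ones share an atom; the members have at most 10 non-hydrogen atoms.

What does the single reactant hold at these atoms? It is an amino acid whose amino group and carboxylic acid group stand on neighbouring carbons. C4 carries two methyl groups, the amino group through N2, and C8. C8 carries two methyl groups, the carboxylic acid group through C5, and C4. C5 bears a carbonyl oxygen and a hydroxyl group, and N2 bears two hydrogens. Neither C4 nor C8 bears a hydrogen.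

Which atoms part and which meet? C5-N2 forms, so the nitrogen gets a new partner in the carbon of the acid group. C4-N2 breaks, which takes the nitrogen from its old carbon. C8-C5 breaks, which takes the acid carbon out of the chain. C8-C4 rises to a double bond. One molecule gives two.

What ring do the reacting atoms make at the saddle point? There C8, C5, N2 and C4 form a ring of four atoms.

What is new in the two products? One is tetramethylethylene, whose double bond joins C8 and C4, each now bearing two methyl groups and nothing else beyond its partner. The other is carbamic acid, in which C5 now bears N2 in the place that C8 held.

Counted from the minimum at the reactant end of the path: electronic energies, gas phase, geometries from B3LYP-D3(BJ)/def2-SVP throughout.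

The barrier of this step: 63.4 kcal/mol at M06-2X/def2-TZVP; 62.4 kcal/mol at ωB97M-V/def2-TZVP; the move, -1.0 kcal/mol.

In its class, 419 steps computed alike, the same change comes to +0.1 kcal/mol in the median and to between -1.2 kcal/mol and +1.2 kcal/mol in eight of ten: this step lies inside that span.

The class's median move is small, +0.1 kcal/mol, so it is the allowance that counts; the barrier at ωB97M-V/def2-TZVP of a next step computed alike is estimated by its barrier at M06-2X/def2-TZVP with the class's median added, give or take 1.3 kcal/mol: in the class itself that held for eight of ten or more of the steps.

Taken as it is, this step's barrier at M06-2X/def2-TZVP misses the one at ωB97M-V/def2-TZVP by 1.0 kcal/mol; with the median added the sum reads 63.5 kcal/mol and misses by 1.1 kcal/mol: within the allowance; on this step the median added makes the miss larger, not smaller.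

This step belongs to the 419 steps counted.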